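`CC(=O)OC[C@@H]1C(C)(C)[C@@H:1]2[N:4]=[N:8][C@H:9]1[CH:6]=[N:5]2`

C9-N8 and N4-C1 are the two bonds that have to break in `CC(=O)OC[C@@H]1C(C)(C)[C@@H:1]2[N:4]=[N:8][C@H:9]1[CH:6]=[N:5]2>>CC(=O)OC[C@@H]1C(C)(C)[CH:1]=[N:5][CH:6]=[CH:9]1.[N:8]#[N:4]`. The step drawn here, read from left to right, is a retro-Diels-Alder loss of dinitrogen from the bicyclic adduct of an azine and an alkene. On the left stands one molecule, with C1 and C9 as its bridgeheads and three bridges of two atoms each running between them. One bridge is the N8-N4 double bond, with N4 on C1 and N8 on C9. Another is the N5-C6 double bond, with N5 on C1 and C6 on C9. The third bridge is made of two carbons that carry no labels: the one on C1 bears two methyl groups, and the one on C9 bears a hydrogen and a methylene group tied to the oxygen of an acetate ester. C1 and C9 each carry one hydrogen, and C6 carries one as well. None of N4, N5 and N8 carries a hydrogen. On the right stand two molecules. One is dinitrogen, made of N8 and N4. The other is a ring of six atoms, five carbons and one nitrogen, with two double bonds in the ring. In that ring N5 sits between C1 and C6, and C9 is bonded to C6 and to the carbon with the ester side chain. On the left C1, C9 and that carbon are drawn as stereocentres; on the right it is the one stereocentre in the ring. N8-N4 rises to a triple bond. C1-N5 rises to a double bond, and C9-C6 rises to a double bond. N5-C6 drops to a single bond. The energies are electronic, in the gas phase; reaction energies are differences between the separate, relaxed molecules of the two sides; one set of geometries, optimised at B3LYP-D3(BJ)/def2-SVP, serves both levels. This step's reaction energy is -35.5 kcal/mol at M06-2X/def2-TZVP and -33.4 kcal/mol at ωB97M-V/def2-TZVP: the reaction energy shifts by +2.1 kcal/mol. For this class (538 counted steps), the same change of level shifts the reaction energy by +2.1 kcal/mol in the median, by +1.8 kcal/mol to +2.5 kcal/mol in eight of ten; this step is among those counted and lies inside that span. Given a further step of the class, add 2.1 kcal/mol to the value at M06-2X/def2-TZVP, and the result estimates that step's reaction energy at ωB97M-V/def2-TZVP, with a margin of 0.4 kcal/mol, as far as that span reaches from the median; the margin is on the shift between the two levels alone, not on how accurate either level is. On this step -35.5 kcal/mol plus 2.1 kcal/mol gives -33.4 kcal/mol, which is the value computed at ωB97M-V/def2-TZVP to the tenth.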